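`Clc1ccc([C:9]#[N+:6][S-:5])cc1.CS[C:1]#[C:4]C`

Take the drawn structures first and ask what sits where. One partner is the same throughout: the nitrile sulfide `[S-:5][N+:6]#[C:9]c1ccc(Cl)cc1`, with C9 at one end of its chain, N6 in the middle and S5 at the other end. A chlorophenyl ring sits on C9, and no group sits on N6 or S5. The other partner is an alkyne, and its two triply bonded carbons are C1 and C4. C4 bears a methyl group in every member. C1 bears the group that varies.

That gives four alkynes: `CC#CSC` for the methylthio member, `CC#CC(F)F` for the difluoromethyl member, `CC#COC` for the methoxy member and `CC#CBr` for the bromo member.

What has to happen in all four? For the methylthio member the labelled reaction is `Clc1ccc([C:9]#[N+:6][S-:5])cc1.CS[C:1]#[C:4]C>>CS[c:1]1[c:9](-c2ccc(Cl)cc2)[n:6][s:5][c:4]1C`, and the other members carry the same labels on the reacting atoms. Two bonds form, C9-C1 and S5-C4. C9-N6 and C1-C4, both drawn triple in the partners, end up inside a ring. The products, such as `Cc1snc(-c2ccc(Cl)cc2)c1C(F)F` and `Cc1snc(-c2ccc(Cl)cc2)c1Br`, each hold a five-membered ring of three carbons, one nitrogen and one sulfur.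

Where does the variation sit relative to all this? C1 is itself a reacting atom, and every varied group stands directly on it, next to the forming C9-C1 bond. The next question is which atom touches C1. In the methoxy member it is an oxygen, and in the methylthio member a sulfur, each of them carrying a methyl group. In the difluoromethyl member it is a carbon bearing two fluorines and one hydrogen. In the bromo member it is a single bromine atom with nothing beyond it. As drawn, then, there are three kinds: two groups joined through a lone-pair atom that carries a methyl, one joined through carbon, and one that is a bare halogen.

What could one say from these drawings alone, with no energy in hand? The forecaster reasoned that S5 would act as a soft nucleophile and C9 as an electrophile. It reasoned that the best alkyne would be one with a rich C4 and a poor C1, but that has the matching backwards: a nucleophilic S5 pairs with a poor C4, and an electrophilic C9 with a rich C1. It argued that a methoxy group on C1 should push density from its oxygen onto C4. The forecaster expected that the methoxy member would have the lowest barrier. The methylthio group was thought to push the same way with weaker donation, and it should come second. Following that reversed matching, the forecaster judged that the difluoromethyl group would polarise the triple bond in the wrong sense, and that it would come third. Bromine was thought to donate weakly and withdraw inductively, and its lone pairs should repel the dipole arriving at C1. The forecaster expected that the bromo member would have the highest barrier.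

Testing that takes energies, and energies need a convention: barriers are counted from the complex of the two partners; unless something else is named they are given in electronic energy, in the gas phase, at ωB97M-V/def2-TZVP//B3LYP-D3(BJ)/def2-SVP.

Now the barriers themselves. The blind forecast that the barriers would rise in the order the methoxy member, the methylthio member, the difluoromethyl member and the bromo member does not hold: in rising order of the barrier in electronic energy above the complex of the two partners at ωB97M-V/def2-TZVP//B3LYP-D3(BJ)/def2-SVP in the gas phase: the difluoromethyl member, 17.3 kcal/mol; the methylthio member, 18.4 kcal/mol, and the bromo member, 19.0 kcal/mol, about the same; the methoxy member, 20.3 kcal/mol.

A sceptic next asks how wide the field is, and the calculation reports a range of 3.0 kcal/mol between the lowest and the highest value of the barrier in electronic energy above the complex of the two partners at ωB97M-V/def2-TZVP//B3LYP-D3(BJ)/def2-SVP in the gas phase in the series.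

What else changes from member to member along with the barrier? One quantity at a time, starting with the two ends of the path. In rising order of the reaction energy in electronic energy between the minima at the two ends of the path at ωB97M-V/def2-TZVP//B3LYP-D3(BJ)/def2-SVP in the gas phase: the methoxy member, -84.8 kcal/mol; the bromo member, -83.1 kcal/mol; the difluoromethyl member, -80.9 kcal/mol; the methylthio member, -77.7 kcal/mol.

Does the reaction energy go along with the barrier here?

Among the four members, in four of the five pairs that differ in both, the lower barrier in electronic energy above the complex of the two partners at ωB97M-V/def2-TZVP//B3LYP-D3(BJ)/def2-SVP in the gas phase goes with the higher reaction energy between the minima at the two ends of the path, in the other one with the lower.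

Now the geometry at the transition state. How close have the atoms of the forming bonds come? In rising order of the length of C9-C1 at the transition state: the methoxy member, 2.30 Å; the difluoromethyl member, 2.35 Å, and the methylthio member, 2.36 Å, and the bromo member, 2.38 Å, about the same. For the other contact the calculation has an S5-C4 distance of 2.67 Å at the transition state of the methylthio member and an S5-C4 distance of 2.69 Å at the transition state of the difluoromethyl member. Beside these stand an S5-C4 distance of 2.79 Å at the transition state of the methoxy member and an S5-C4 distance of 2.72 Å at the transition state of the bromo member.

A length says where atoms stand, and a sceptic still wants to know how much bonding has arrived there. A second measure of the saddle point is the bond order, and by bond order is meant the Wiberg bond order in the IAO basis, at B3LYP-D3(BJ)/def2-SVP. The two forming bonds have made 19% of their change in bond order on average at the transition state of the methylthio member, and the two forming bonds have made 19% of their change in bond order on average at the transition state of the difluoromethyl member. The two forming bonds have made 18% of their change in bond order on average at the transition state of the methoxy member, and the two forming bonds have made 18% of their change in bond order on average at the transition state of the bromo member. Where on the path does that place the saddle point? The transition state is early in all four members.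

One question remains: an average can hide an uneven pair, so how evenly do the two forming bonds share the change? The calculation arrives at a synchronicity of 0.94 at the transition state of the methylthio member and a synchronicity of 0.95 at the transition state of the difluoromethyl member. Beside these stand a synchronicity of 0.96 at the transition state of the methoxy member and a synchronicity of 0.94 at the transition state of the bromo member.

Does either new bond run in front in any single member? At the transition state of the methylthio member, S5-C4 and C9-C1 are about equally far along, and S5-C4 and C9-C1 are about equally far along at the transition state of the difluoromethyl member. C9-C1 and S5-C4 are about equally far along at the transition state of the methoxy member, and S5-C4 and C9-C1 are about equally far along at the transition state of the bromo member.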